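Which bonds have to be made and broken, and between which labelled atoms, when you read this reaction from left to right: `C[SiH:3](C)[CH2:7][C:9](c1ccncc1)=[O:1]>>C[SiH:3](C)[O:1][C:9](c1ccncc1)=[CH2:7]`? As drawn, from left to right, this step is a 1,3-shift of a silyl group from carbon to oxygen.

Start with the reactant, `C[SiH:3](C)[CH2:7][C:9](=[O:1])c1ccncc1`. What is it? A ketone: C9 carries the oxygen O1 by a double bond. What else sits on C9? On one side there is C7, and on the other a pyridine ring, a six-membered ring with one nitrogen, attached through the ring carbon opposite that nitrogen. C7 is a methylene carbon with two hydrogens, and it links C9 to the silicon atom Si3. And Si3? It carries two methyl groups and one hydrogen, and its fourth bond goes to C7. The reacting atoms therefore form a chain: Si3, C7, C9, O1, with Si3 and O1 at its two ends.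

Now take the changes one by one. Si3-O1 forms, joining the two ends of that chain. Si3-C7 breaks. What about the two bonds in between? C7-C9 rises to a double bond, and C9-O1 drops to a single bond. What do you find new in the product, `[CH2:7]=[C:9]([O:1][SiH:3](C)C)c1ccncc1`? It is a silyl enol ether, with a silicon-oxygen bond and a carbon-carbon double bond that ends in a methylene group. O1 now bears Si3 and C9, and C9 still bears the pyridine ring.

Barriers from the reactant at its lowest located minimum, in electronic energy, in the gas phase, on geometries optimised at B3LYP-D3(BJ)/def2-SVP. At B3LYP-D3(BJ)/def2-SVP this step's barrier is 33.8 kcal/mol, at ωB97M-V/def2-TZVP 30.4 kcal/mol: a move by -3.4 kcal/mol. The 83 steps of its class computed alike show -3.5 kcal/mol in the median for that change, eight of ten between -4.1 kcal/mol and -2.8 kcal/mol: this step lies inside that span. In eight of ten or more of these steps the class's median, added to the barrier at B3LYP-D3(BJ)/def2-SVP, gave the barrier at ωB97M-V/def2-TZVP to within 0.7 kcal/mol: on a next step of the class computed alike allow for that much. For this step the sum is 30.3 kcal/mol and the barrier at ωB97M-V/def2-TZVP 30.4 kcal/mol: 0.1 kcal/mol apart, within the allowance; taken as it is, the barrier at B3LYP-D3(BJ)/def2-SVP misses that at ωB97M-V/def2-TZVP by 3.4 kcal/mol; this step is one of the 83 steps counted.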